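Notes to self on the amidine plus propane fork. Reading the drawings: in `[H]/N=[C:2](/C)[NH2:3]` the carbon C2 carries a methyl group, a doubly bonded imine nitrogen and the amino nitrogen N3. The partner is `C[CH2:4][CH3:6]`, where C4 is the middle carbon with two carbon neighbours and the hydrogen H4, and C6 is one of the methyl carbons, with H6 on it.

Channel 2 is `[H]/N=[C:2](/C)[NH2:3].C[CH2:4][CH3:6]>>C[CH:4]=[CH2:6].[NH3:3].[H]/N=[CH:2]/C`. H4-C2 forms and H6-N3 forms, while C4-H4 breaks, C6-H6 breaks and C2-N3 breaks. C4-C6 rises to a double bond. The products are propene, ammonia and the imine `[H]/N=C/C`. The reacting atoms make a ring of six at the transition state.

Channel 1 is `[H]/N=[C:2](/C)[NH2:3].C[CH2:4]C>>[H]/N=[C:2](/C)[CH:4](C)C.[NH3:3]`. C4-C2 forms and H4-N3 forms, while C4-H4 breaks and C2-N3 breaks. The products are ammonia and `[H]/N=C(/C)C(C)C`. The reacting atoms make a ring of four at the transition state.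

What would one guess from the structures alone? The forecaster reasoned that a four-membered exchange making a carbon-carbon bond should be awkward. It reasoned that C4 would have to bond to C2 while its hydrogen was still partly attached, and that the bridging hydrogen would be forced into a tight angle. For the six-membered ring the forecaster pictured two hydrogens that could each sit close to linear between the atom they leave and the atom they join. It thought that the growing double bond and the nitrogen taking up a hydrogen would help. The forecaster expected that channel 2 would have the clearly lower barrier.

Conventions before any energy: unless something else is named, an energy here is an electronic energy at B3LYP-D3/TZVP in the gas phase, and a barrier is counted from the separate reactants, each as the data set optimised it on its own. The energies are the RGD1 data set's own, at B3LYP-D3/TZVP; the set assigned each saddle point to its reaction with a trained classifier and reports no path followed from any of them at a DFT level; bond orders and charges are ours, at B3LYP-D3(BJ)/def2-SVP on the data set's geometries. On which barrier lies below the other: the blind forecast that channel 2 would have the lower barrier does not hold: the barrier in electronic energy at B3LYP-D3/TZVP in the gas phase (above the separate reactants, each as the data set optimised it on its own) on channel 2, 90.6 kcal/mol, is higher than that on channel 1, 85.9 kcal/mol. As for the size of the gap, the blind forecast of 18.0 kcal/mol for the gap by which channel 2 would lie below the other, both barriers taken in electronic energy at B3LYP-D3/TZVP in the gas phase (above the separate reactants, each as the data set optimised it on its own), came out 22.7 kcal/mol too large.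

The barrier in electronic energy at B3LYP-D3/TZVP in the gas phase (above the separate reactants, each as the data set optimised it on its own) of channel 2 lies 4.7 kcal/mol above that of channel 1. No winner is named among these channels: the data set holds further channels from this reactant that are not told here.

Now the saddle points one at a time. The optimised structure of the six-membered ring has lengths of 1.30 Å for H4-C2 and 1.16 Å for H6-N3 and 1.45 Å for C4-H4 and 1.64 Å for C6-H6 and 1.56 Å for C2-N3 at the transition state of channel 2. To talk about how far bonds have changed I need one definition: by bond order is meant the Wiberg bond order in the IAO basis, by charge the IAO charge, at B3LYP-D3(BJ)/def2-SVP on the data set's geometries. For the hydride-like transfer to C2, C4-H4 and H4-C2 are about equally far along at the transition state of channel 2. The bond to the leaving nitrogen: at the transition state of channel 2, C2-N3 is less advanced than H4-C2, and H6-N3 is further along than C2-N3 at the transition state of channel 2. Of the two breaking bonds to hydrogen, C4-H4 at the transition state of channel 2, 1.45 Å, is shorter than C6-H6, 1.64 Å.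

The four-membered ring shows lengths of 2.34 Å for C4-C2 and 1.11 Å for H4-N3 and 1.73 Å for C4-H4 and 1.57 Å for C2-N3 at the transition state of channel 1. Around the transferred hydrogen, at the transition state of channel 1, H4-N3 is further along than C4-C2, and C4-H4 is further along than C2-N3 at the transition state of channel 1. For the two bonds at C2, C2-N3 and C4-C2 are about equally far along at the transition state of channel 1. Charges there, channel against channel: I find a charge of -0.39 e on C4 at the transition state of channel 1 and a charge of 0.29 e on H4. The other ring has a charge of -0.10 e on C4 at the transition state of channel 2 and a charge of 0.06 e on H4.

On position, the transition state is central in both channels. On the two product sides, the reaction energy in electronic energy at B3LYP-D3/TZVP in the gas phase (between the molecules of the two sides, each as the data set optimised it on its own) on channel 1, 5.9 kcal/mol, is lower than that on channel 2, 31.5 kcal/mol.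

One breaking bond that both channels share is C4-H4: C4-H4 at the transition state of channel 2, 1.45 Å, is shorter than that bond at the transition state of channel 1, 1.73 Å. Does that distance go along with the barrier here?

In this pair the lower barrier in electronic energy at B3LYP-D3/TZVP in the gas phase goes with the longer C4-H4 distance at the transition state.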